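`C[C@H:9]1[CH:8]=[C:1](C=O)[CH2:7][C:5]1=[O:6]>>C/[CH:9]=[CH:8]/[C:1](C=O)=[CH2:7].[C-:5]#[O+:6]`

`C[C@@H:9]1[CH:8]=[C:1](c2ccccn2)[CH2:7][C:5]1=[O:6]>>C/[CH:9]=[CH:8]/[C:1](c1ccccn1)=[CH2:7].[C-:5]#[O+:6]`

As drawn, from left to right, either reaction is a cheletropic loss of carbon monoxide from a cyclic ketone to a diene.

The single change in constitution between the two structures is the group on C1: the formyl member carries a formyl group there, joined through its carbon, and the 2-pyridyl member carries a pyridine ring, joined through the ring carbon next to its nitrogen. Everything else in the two drawings is the same, except that C9, the only stereocentre, is drawn with opposite configurations, which does not affect the barriers. Each reactant is a five-membered ring ketone with one ring double bond and one methyl group. Going round the ring from the ketone carbon C5, which carries O6, we meet C9 with the methyl group, then C8, then C1, then the methylene carbon C7, which closes back onto C5. The ring double bond is C8-C1. In both reactions C9-C5 and C7-C5 break, and C5 leaves the ring with O6. C1-C7 rises to a double bond, C9-C8 rises to a double bond, and C8-C1 drops to a single bond. C5-O6, drawn double in the ketone, is drawn triple in the carbon monoxide that leaves. The changed group sits on C1, an atom on neither breaking bond but bonded directly to C7, which is on one of them. The products are carbon monoxide and an open-chain diene, with the changed group on C1, an inner carbon of that diene.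

A gap is called only where it is larger than 1.0 kcal/mol; the zero of both barriers is the reactant at its lowest located minimum; every barrier below is computed at B3LYP-D3(BJ)/def2-SVP in the gas phase; both kinds of energy are computed on one set of geometries, optimised at B3LYP-D3(BJ)/def2-SVP, with the harmonic frequencies from there; the zero-point-corrected energy is the electronic energy plus the zero-point energy of the harmonic vibrations.

In electronic energy the barrier is 49.6 kcal/mol for the formyl member and 52.0 kcal/mol for the 2-pyridyl member; the formyl member's is the lower by 2.4 kcal/mol.

In the zero-point-corrected energy the calculation gives 47.0 kcal/mol for the formyl member and 49.3 kcal/mol for the 2-pyridyl member; between the two lies a gap of 2.3 kcal/mol, the formyl member being the lower.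

With the change of the kind of energy the formyl member's barrier moves by -2.6 kcal/mol and the 2-pyridyl member's by -2.7 kcal/mol: the gap (the 2-pyridyl member's barrier less the formyl member's) goes from +2.4 kcal/mol to +2.3 kcal/mol and so moves by 0.1 kcal/mol.

Taking the counted pairs of the class together, 320 pairs of 264 reactions, a gap moves by 0.1 kcal/mol in the median where a barrier moves by 2.6 kcal/mol (sizes alone), and by 0.2 kcal/mol or less in eight pairs of ten; 131 of the pairs have a gap that is called in electronic energy: in the zero-point-corrected energy the order is kept in 125 of these, turned round in none and too close to call in 6; this pair is one of those counted.

When a further pair of the class is taken up, carry the gap over from electronic energy to the zero-point-corrected energy unchanged and allow 0.2 kcal/mol, which covers eight cases of ten; a single barrier is another matter: its median move, 2.6 kcal/mol, is at least twice the gap's, 0.1 kcal/mol; how true the harmonic treatment is lies outside these numbers.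

This pair's own move of the gap, 0.1 kcal/mol, lies within the 0.2 kcal/mol that covers eight cases of ten; and the order stands: the lower barrier is the formyl member's in electronic energy and in the zero-point-corrected energy.

How often such an estimate holds was counted on some computed cases of the class; for further cases it may hold less often.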